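The forecaster's first thought goes to the two carbon-carbon bonds that must break in this drawing: `c1coc([C:6]2=[CH:5][C@@H:8]3O[C@H:9]2[CH:3]=[CH:4]3)n1>>o1[cH:9][cH:3][cH:4][cH:8]1.c1coc([C:6]#[CH:5])n1`. The step drawn here, read from left to right, is a retro-Diels-Alder loss of an alkyne from a 7-oxanorbornadiene to a furan.

Let us take the left side slowly, as we would at any board. A six-membered ring runs through C5, C6, C9, C3, C4 and C8, and an oxygen bridges C8 and C9. C5 and C6 share one double bond, and C3 and C4 share the other. Count what C9 holds: the oxygen, C3, C6 and a hydrogen. C8 holds the same set, with C4 and C5 in place of C3 and C6. C6 carries the oxazole ring, and C5 carries only a hydrogen. On the right, C9, C3, C4, C8 and the oxygen make up the furan, and C5 and C6 are the two carbons of the alkyne, with the oxazole ring and the hydrogen still in place. So C9-C6 and C8-C5 break in this one drawn step.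

The forecaster reasoned that the oxazole ring on C6 should conjugate with the developing pi system. It expected C9-C6 to loosen the more readily for that reason, with C8-C5 a little behind it. The forecaster expected both bonds to be stretched well past a normal single bond, and it expected C9-C6 to be the longer of the two. The forecaster argued that the furan ring should already be partly felt at the transition state. It concluded that the climb should be comparatively easy. The forecaster judged that the transition state would be central.

Now we leave the forecast on the board and turn to the calculation. Unless something else is named, an energy here is an electronic energy at ωB97M-V/def2-TZVP on geometries from B3LYP-D3(BJ)/def2-SVP in the gas phase, and a barrier is counted from the reactant at its lowest located minimum. How do the two ends of the step compare? Beside the drawing we can write a 20.2 kcal/mol reaction energy in electronic energy between the separate, relaxed molecules of the two sides at ωB97M-V/def2-TZVP//B3LYP-D3(BJ)/def2-SVP in the gas phase. And how high is the top of the path? On the geometries optimised at B3LYP-D3(BJ)/def2-SVP, the saddle point's and those of the minima on both sides, the barrier in electronic energy above the reactant at its lowest located minimum in the gas phase comes to 35.8 kcal/mol at B3LYP-D3(BJ)/def2-SVP, 39.5 kcal/mol at M06-2X/6-31G(d), 40.5 kcal/mol at PBE0-D3(BJ)/def2-TZVP, 42.8 kcal/mol at ωB97X-D/def2-SVP and 41.3 kcal/mol at ωB97M-V/def2-TZVP. On that closing figure, the blind forecast of 30.0 kcal/mol for the barrier in electronic energy above the reactant at its lowest located minimum at ωB97M-V/def2-TZVP//B3LYP-D3(BJ)/def2-SVP in the gas phase lies 11.3 kcal/mol under the calculated value.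

What does a surrounding continuum do to that climb? Going from the gas phase to a conductor-like polarizable continuum model of acetonitrile at B3LYP-D3(BJ)/def2-SVP, in electronic energy, moves the barrier, counted from the reactant at its lowest located minimum, by 0.8 kcal/mol, which counts as about the same. With the second treatment, going from the gas phase to the SMD (solvation model based on density) continuum model of acetonitrile at B3LYP-D3(BJ)/def2-SVP, in electronic energy, raises the barrier, counted from the reactant at its lowest located minimum, by 1.6 kcal/mol. Turning to the other medium, going from the gas phase to a conductor-like polarizable continuum model of toluene at B3LYP-D3(BJ)/def2-SVP, in electronic energy, moves the barrier, counted from the reactant at its lowest located minimum, by 0.4 kcal/mol, which counts as about the same. In its second treatment, going from the gas phase to the SMD (solvation model based on density) continuum model of toluene at B3LYP-D3(BJ)/def2-SVP, in electronic energy, raises the barrier, counted from the reactant at its lowest located minimum, by 1.4 kcal/mol.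

Now the geometry. The optimised reactant has C9-C6 measuring 1.55 Å at the reactant end of the path and C8-C5 measuring 1.55 Å. We go up to the saddle point, where the bicycle opens toward its two fragments. There the structure has C9-C6 measuring 2.16 Å at the transition state. The forecast of 2.30 Å for C9-C6 is 0.14 Å longer than the calculated value and counts as a hit. Then comes C8-C5 measuring 2.15 Å. The forecast of 2.15 Å for C8-C5 is exactly the calculated value and counts as a hit. Set side by side, C9-C6 at the transition state, 2.16 Å, and C8-C5, 2.15 Å, are about the same.

We need a yardstick for the bonds now. Bond orders are Wiberg bond orders in the IAO basis and charges are IAO charges, at B3LYP-D3(BJ)/def2-SVP. In the ring that becomes the furan we find a C9-C3 bond order of 1.31 at the transition state, a C4-C8 bond order of 1.30 and a C3-C4 bond order of 1.55. Between the two alkyne carbons stands a C5-C6 bond order of 2.32. The two breaking bonds show a C9-C6 bond order of 0.36 and a C8-C5 bond order of 0.40. The bond order of C9-C6 at the transition state, 0.36, and that of C8-C5, 0.40, are about the same.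

Charges come next, atom by atom. On the alkyne side the calculation sets a charge of -0.15 e on C5 at the reactant end of the path beside a charge of -0.20 e on C5 at the transition state. The same comparison gives a charge of -0.03 e on C6 at the reactant end of the path beside a charge of -0.09 e on C6 at the transition state. On the furan side we write a charge of 0.08 e on C9 at the reactant end of the path beside a charge of 0.07 e on C9 at the transition state. The last pair on the board is a charge of 0.08 e on C8 at the reactant end of the path beside a charge of 0.05 e on C8 at the transition state.

What does the path look like as a whole? The path has a single stage, and along the path C9-C6 and C8-C5 change together. C9-C6 and C8-C5 are about equally far along at the transition state, with a synchronicity of 0.98 at the transition state.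

Where on the path does the saddle point stand? C9-C6 stands at 62% of its change in bond order at the transition state, and C8-C5 stands at 59% of its change in bond order. On average the two breaking bonds stand at 60% of their change in bond order. The blind forecast that the transition state would be central does not hold: the transition state is late.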